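Notes to self on this step: `[CH2:3](c1oc(=O)cc(c1CO)OC)[C@H:4]([O:5][C:7](=[O:8])C)CCC>>CCC/[CH:4]=[CH:3]/c1c(CO)c(cc(=O)o1)OC.[OH:8][C:7](C)=[O:5]`.

On seeing the structures the forecaster pictured O8 pulling H3 off C3 and C4-O5 breaking at a single cyclic transition state. It reasoned that C4 would carry substantial cationic character and that the acetate fragment would carry negative charge. The forecaster reasoned that the secondary C4 with its propyl chain should stabilise this charge better than a primary centre would, so the carbon-oxygen bond should be quite long at the saddle. The forecaster thought the electron-poor pyranone ring next to C3 would make H3 more acidic than an ordinary alkyl hydrogen. The forecaster expected the hydrogen transfer to sit a little further along than in simple alkyl acetates. The forecaster reasoned that the acidified hydrogen and the incipient conjugation of the new double bond with the ring should bring the barrier under that of simple secondary acetates. The forecaster thought the ring would also disfavour charge at C4 from its beta position, which should offset part of that gain.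

The reaction is a loss of acetic acid from an acetate.

Reading the drawing for myself: in the reactant, C4 bears the propyl chain and the acetate oxygen O5, and C3 is the methylene carbon between C4 and the ring. C7 is the acetate carbonyl carbon, singly bonded to O5 and doubly bonded to O8. In the products, C3 and C4 share a double bond, O5 is the carbonyl oxygen of acetic acid and O8 carries the former H3. So one bond forms and two break: O8-H3 forms, while C4-O5 and C3-H3 break. C4-C3 rises to a double bond, C7-O8 turns into a single bond and O5-C7 rises to a double bond.

The neural network potential OrbMol v2 yielded the energies and coordinates. The potential stands in for ωB97M-V/def2-TZVPD. A small network taught on like steps at the potential's target DFT level adjusted the electronic energies and left the geometries unchanged. The measure is gas-phase electronic energy, from the path's first minimum.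

How high is the climb? The calculation gives a 46.1 kcal/mol barrier. The blind guess of 44.0 kcal/mol for the barrier ended up 2.1 kcal/mol too low. Over the whole step there is a reaction energy that comes to 10.7 kcal/mol, from one end of the path to the other, where the products stay together as one complex. The path began from a single starting conformer.

Now the geometry, bond by bond, beginning with the carbon-oxygen bond that breaks. The optimised structures show C4-O5 at 1.45 Å at the path's start and a C4-O5 distance of 1.91 Å in the transition structure. The forecast of 2.15 Å for C4-O5 was 0.24 Å too long.

Next, how far has each bond changed? GFN2-xTB gave the bond orders, of Wiberg's kind. The breaking bond at C4 has a C4-O5 bond order of 0.38 at the saddle. The two bonds at C7 show a C7-O8 bond order of 1.38 and an O5-C7 bond order of 1.50. Between the two carbons of the alkene there is a C4-C3 bond order of 1.30. Around H3 the numbers are a C3-H3 bond order of 0.39 and an O8-H3 bond order of 0.42.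

What about the distances around H3? For the bond that forms, the calculation shows O8-H3 at 1.23 Å at the saddle and an O8-H3 distance of 0.97 Å at the product end. Then C3-H3, the bond that breaks on the hydrogen side, with a C3-H3 distance of 1.08 Å at the path's reactant end and a C3-H3 distance of 1.36 Å in the transition state. The guess of 1.30 Å for C3-H3 turned out 0.06 Å too short. Zero-point energy is not part of the electronic energies, and a hydrogen moves in this step. The drawing leaves out a hydrogen bond from a hydroxyl hydrogen to O8, present at all three points.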